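The forecaster saw the two drawn structures, the bonds that change, the level of theory and the medium; no energy, length or bond order of the calculation was available to it. The reactant is `[CH3:3]/[CH:4]=[CH:8]/N/[C:5](O)=[CH:9]\O`, an open chain in which one nitrogen atom joins two alkene units. On one side stands a propenyl group, made up of C8, C4 and the methyl carbon C3, which carries H3. On the other side stands the pair C5 and C9, each bearing a hydroxyl group. The product is `C=CC1NC1(O)CO`. In the labelled form the step reads `O/[CH:9]=[C:5](/O)N/[CH:8]=[CH:4]/[CH3:3]>>O[CH2:9][C:5]1(O)N[CH:8]1[CH:4]=[CH2:3]`.

The drawn structures fix what has to happen. H3 leaves the methyl carbon, so C3-H3 breaks, and it arrives at the hydroxyl-bearing carbon, where C9-H3 forms. C5-C8 forms as well. Both of these carbons are already bonded to the nitrogen atom, so a three-membered ring closes in the product. The double bond of the propenyl group moves outward: C3-C4 rises to a double bond and leaves a vinyl group on the ring, while C8-C4 drops to a single bond. C5-C9 drops to a single bond too, and C9 ends as a hydroxymethyl carbon.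

The forecaster pictured a single ene-like event in which the hydrogen shift and the ring closure belong to one motion. It reasoned that the small ring would begin to cost energy before the saddle point is passed. It thought that the conjugated unit carrying the two hydroxyl groups would lose its stabilisation, and that the hydroxyl groups should make C9 a poor acceptor for the hydrogen atom. The forecaster judged the path of the hydrogen atom to be geometrically unfavourable, so that C3-H3 would have to stretch a good deal before C9 came within reach. From these costs the forecaster expected a very large barrier. It assumed the reaction to be strongly uphill, so the saddle point should look like the product. The forecaster concluded that the transition state would be late, that C5 and C8 would already be close, and that H3 would lie closer to C9 than to C3.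

The geometry of the saddle point comes before any energy. There the reacting atoms form a ring of six atoms. For the hydrogen atom on its way, the optimised structure has C3-H3 at 1.47 Å at the transition state and C9-H3 at 1.46 Å. The forecast of 1.35 Å for C9-H3 came out 0.11 Å too short, which counts as a hit. For reference, the ends of the path show C3-H3 at 1.11 Å at the reactant end of the path and C9-H3 at 1.11 Å at the product end of the path. The ring-closing contact appears with C5-C8 at 1.97 Å at the transition state. On this distance, the forecast of 2.05 Å for C5-C8 came out 0.08 Å too long, which counts as a hit. Once the ring is closed, the calculation finds C5-C8 at 1.50 Å at the product end of the path.

The height of the saddle point needs a convention: what follows is electronic energy at M06-2X/def2-TZVP on geometries from B3LYP-D3(BJ)/def2-SVP in the gas phase wherever nothing else is named, with each barrier counted from the minimum at the reactant end of the path. The climb comes out as a 67.1 kcal/mol barrier in electronic energy above the minimum at the reactant end of the path at M06-2X/def2-TZVP//B3LYP-D3(BJ)/def2-SVP in the gas phase. The blind forecast of 62.0 kcal/mol for the barrier in electronic energy above the minimum at the reactant end of the path at M06-2X/def2-TZVP//B3LYP-D3(BJ)/def2-SVP in the gas phase came out 5.1 kcal/mol too low. Across the whole step the calculation gives a reaction energy in electronic energy between the minima at the two ends of the path at M06-2X/def2-TZVP//B3LYP-D3(BJ)/def2-SVP in the gas phase that comes to 10.0 kcal/mol.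

How far each bond has come is read from bond orders, and the charges are IAO charges and the bond orders are of Wiberg's kind, in the IAO basis, at B3LYP-D3(BJ)/def2-SVP. The two bonds to the moving hydrogen atom carry a bond order of 0.46 for C3-H3 at the transition state and a bond order of 0.46 for C9-H3. In terms of progress, C3-H3 has covered 52% of the way to its product bond order, and C9-H3 has covered 49% of the way to its product bond order. For the carbon-carbon bond of the ring, C5-C8 has covered 36% of the way to its product bond order. The carbon skeleton around them shows a bond order of 1.36 for C3-C4, a bond order of 1.50 for C8-C4 and a bond order of 1.29 for C5-C9. The path has a single stage, and the saddle point has a synchronicity of 0.90 at the transition state. The three forming and breaking bonds have made 46% of their change in bond order on average at the transition state. As to where the saddle point lies along the path, the blind forecast that the transition state would be late does not hold: this is a central transition state.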